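`Cl[c:6]1o[cH:7][cH:9][cH:5]1.c1csc([CH:1]=[O:4])c1`

Six atoms make up the ring in which the bonds change: C6, C5, C9 and C7 of the furan `Cl[c:6]1[cH:5][cH:9][cH:7]o1`, and C1 and O4 of the aldehyde `[O:4]=[CH:1]c1cccs1`. C6-C1 forms and C7-O4 forms. C6-C5 drops to a single bond, C9-C7 drops to a single bond, C5-C9 rises to a double bond, and C1-O4 drops to a single bond. The product is `Cl[C@@]12C=C[C@@H](O[C@H]1c1cccs1)O2`, and the transition state is endo.

How high is the saddle point of this step, and in which sense of the word? A convention comes in here: unless something else is named, an energy here is an electronic energy at ωB97M-V/def2-TZVP on geometries from B3LYP-D3(BJ)/def2-SVP in the gas phase, and a barrier is counted from the separated molecules. On that footing the calculation finds a barrier of 24.5 kcal/mol in electronic energy above the separated molecules at ωB97M-V/def2-TZVP//B3LYP-D3(BJ)/def2-SVP in the gas phase.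

What does the zero-point energy do to this number? With it included, the result is a barrier of 25.6 kcal/mol in electronic energy with zero-point energy above the separated molecules at ωB97M-V/def2-TZVP//B3LYP-D3(BJ)/def2-SVP in the gas phase.

And the enthalpy? The thermal terms lead to a barrier of 25.0 kcal/mol in enthalpy above the separated molecules at ωB97M-V/def2-TZVP//B3LYP-D3(BJ)/def2-SVP in the gas phase.

Where does the free energy stand? With every vibration taken as harmonic, the same saddle point has a barrier of 39.1 kcal/mol in free energy (harmonic, 1 atm) above the separated molecules at ωB97M-V/def2-TZVP//B3LYP-D3(BJ)/def2-SVP in the gas phase.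

How are the softest vibrations to be handled? In the treatment after Grimme the entropy of each vibration lies between that of a harmonic oscillator and that of a free rotor, moving toward the rotor as the vibration gets softer, while zero-point energy and enthalpy stay harmonic. Treated this way, the step shows a barrier of 39.8 kcal/mol in free energy (low modes after Grimme, 1 atm) above the separated molecules at ωB97M-V/def2-TZVP//B3LYP-D3(BJ)/def2-SVP in the gas phase.

What does the standard state change? For harmonic vibrations the other standard state brings a barrier of 37.2 kcal/mol in free energy (harmonic, 1 M) above the separated molecules at ωB97M-V/def2-TZVP//B3LYP-D3(BJ)/def2-SVP in the gas phase. The treatment after Grimme yields a barrier of 37.9 kcal/mol in free energy (low modes after Grimme, 1 M) above the separated molecules at ωB97M-V/def2-TZVP//B3LYP-D3(BJ)/def2-SVP in the gas phase.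

From where is the climb counted, and is there a second starting point? For this step the optimised structures lead to a barrier of 29.4 kcal/mol in electronic energy above the complex of the two partners at ωB97M-V/def2-TZVP//B3LYP-D3(BJ)/def2-SVP in the gas phase. For the same saddle point the calculation gives a barrier of 33.4 kcal/mol in free energy (harmonic, 1 M) above the complex of the two partners at ωB97M-V/def2-TZVP//B3LYP-D3(BJ)/def2-SVP in the gas phase.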